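What can be read off the drawing before any energy is asked for? In `C[C@@H:7]1C[C@@H:1]1[C@@H:6](C)O` the carbon C6 carries a methyl group, a hydroxyl group and the hydrogen H6, and it is attached to the ring carbon C1. C7 is a neighbour of C1 in the three-membered ring and carries a methyl group and the hydrogen H7. On the product side stand `C[C-:7]1C[C@@H:1]1[C+:6](C)O` and `[H][H]`. Two bonds to hydrogen go in this step: C6-H6 breaks and C7-H7 breaks. One bond is made: H6-H7 forms. What remains is drawn with a positive formal charge on C6 and a negative formal charge on C7, with C1 between them. At the saddle point the reacting atoms C6, H6, H7, C7 and C1 form a ring of five atoms.

A sceptic asks what has to be fixed before a barrier means anything. The convention has to be known: the level is B3LYP-D3(BJ)/def2-SVP in the gas phase and the energies are given in electronic energy, unless something else is named; a barrier is counted from the minimum at the reactant end of the path.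

How high is the climb, then, where the structures were found? The calculation gives a barrier of 117.5 kcal/mol in electronic energy above the minimum at the reactant end of the path at B3LYP-D3(BJ)/def2-SVP in the gas phase. And where does the path end in energy? For that the calculation gives an 80.5 kcal/mol reaction energy in electronic energy between the minima at the two ends of the path at B3LYP-D3(BJ)/def2-SVP in the gas phase.

How does the number move when the level is changed? Take away the dispersion term, and the calculation gives a barrier of 119.8 kcal/mol in electronic energy above the minimum at the reactant end of the path at B3LYP/def2-SVP//B3LYP-D3(BJ)/def2-SVP in the gas phase. Put as a shift, at B3LYP-D3(BJ)/def2-SVP, in electronic energy, the D3(BJ) dispersion term lowers the barrier, counted from the minimum at the reactant end of the path, by 2.3 kcal/mol. The end of the path comes out there as an 80.7 kcal/mol reaction energy in electronic energy between the minima at the two ends of the path at B3LYP/def2-SVP//B3LYP-D3(BJ)/def2-SVP in the gas phase.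

What does the third level say of the same step? Here the calculation gives a barrier of 126.1 kcal/mol in electronic energy above the minimum at the reactant end of the path at M06-2X/def2-TZVP//B3LYP-D3(BJ)/def2-SVP in the gas phase, and beside it stands an 85.4 kcal/mol reaction energy in electronic energy between the minima at the two ends of the path at M06-2X/def2-TZVP//B3LYP-D3(BJ)/def2-SVP in the gas phase. Against the level of the geometry, the calculation finds that in electronic energy in the gas phase, the change from B3LYP-D3(BJ)/def2-SVP to M06-2X/def2-TZVP//B3LYP-D3(BJ)/def2-SVP raises the barrier, counted from the minimum at the reactant end of the path, by 8.6 kcal/mol.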